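Student: In `N[c:1]1[nH][nH:9][c:5](=[O:7])[cH:8]1>>N[C:1]1([CH:8]=[C:5]=[O:7])N[NH:9]1`, which bond goes at what point of the path, and how high is the climb?

Start with what the drawing shows. The reactant `N[c:1]1[cH:8][c:5](=[O:7])[nH:9][nH]1` is a five-membered ring. C1 carries an amino group and sits between a ring nitrogen and C8. C8 carries one hydrogen and is joined to C5. C5 carries the oxygen O7 and is bonded to N9. N9 bears a hydrogen and is bonded to the other ring nitrogen, which closes the ring back to C1. In the product `N[C:1]1([CH:8]=[C:5]=[O:7])N[NH:9]1`, C1 keeps its amino group and is part of a three-membered ring with both nitrogens, while C8, C5 and O7 hang from C1 as an open chain.

Two bonds tell the story. N9-C5 breaks, which opens the five-membered ring. N9-C1 forms, which closes the three-membered ring. The reacting atoms N9, C5, C8 and C1 make a ring of four atoms at the transition state.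

What would one say from the structures alone? The forecaster reasoned that the reactant gives up its cyclic delocalisation for a small ring and a cumulated chain, so the step should cost a great deal of energy. The forecaster concluded that the transition state would therefore look like the product. On the sequence, the forecaster argued that O7 could take up electron density as N9 leaves C5, so it expected the old bond to give way ahead of the new one. It reasoned that N9 would have to swing across a wide angle to reach C1, so the closure should finish only once the old bond is largely gone. The forecaster pictured the path as a breaking phase and then a closing phase. For the height, the forecaster held that the barrier would have to exceed the energy cost of the step itself.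

Now follow the path, with two conventions to fix. For the energies, unless something else is named, an energy here is an electronic energy at B3LYP-D3(BJ)/def2-SVP in the gas phase, and a barrier is counted from the minimum at the reactant end of the path. For the bonds, bond orders are Wiberg bond orders in the IAO basis.

Look at the two distances from N9 near the reactant end: at 24% of the stretch of the path in which the bonds change the electronic energy at B3LYP-D3(BJ)/def2-SVP in the gas phase is 42.6 kcal/mol above the minimum at the reactant end of the path, with N9-C1 at 2.21 Å (bond order 0.05), N9-C5 at 1.92 Å (0.66).

Next, look at the same two distances near the top of the profile. There, at 75% of that stretch the energy is 81.2 kcal/mol, with N9-C1 at 1.90 Å (bond order 0.46), N9-C5 at 2.52 Å (0.12).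

Where does the top itself lie? In the calculation, the transition state lies at 72% of the stretch of the path in which the bonds change. On its position, the blind forecast that the transition state would be late holds: judged by how far the bond changes have come, the transition state is late.

Do the two bonds change together or one after the other? On the sequence, the forecast that N9-C5 would change before N9-C1 along the path holds: along the path N9-C1 lags behind N9-C5. On the shape of the path, the forecast that the path would run in two stages does not hold: along the path the bonds change in one stage.

How high is the climb? The calculation gives a barrier of 81.4 kcal/mol in electronic energy above the minimum at the reactant end of the path at B3LYP-D3(BJ)/def2-SVP in the gas phase. On the same geometries the second method gives a barrier of 79.2 kcal/mol in electronic energy above the minimum at the reactant end of the path at ωB97M-V/def2-TZVP//B3LYP-D3(BJ)/def2-SVP in the gas phase. As for the height, the blind forecast of 66.0 kcal/mol for the barrier in electronic energy above the minimum at the reactant end of the path at B3LYP-D3(BJ)/def2-SVP in the gas phase came out 15.4 kcal/mol too low.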